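`COC[N:7]=[N+:6]=[N-:1].CC(=O)N[C:8](C)=[CH2:3]`

Five atoms make up the ring in which the bonds of this step change: N7, N6 and N1 from one partner, C3 and C8 from the other. The reaction as drawn is `COC[N:7]=[N+:6]=[N-:1].CC(=O)N[C:8](C)=[CH2:3]>>COC[N:7]1[N:6]=[N:1][CH2:3][C@:8]1(C)NC(C)=O`. As drawn, from left to right, this step is a 1,3-dipolar cycloaddition of an azide to an alkene.

Take the structures one at a time. In `COC[N:7]=[N+:6]=[N-:1]` the three nitrogens stand in an unbranched chain: N7 carries the methoxymethyl group, N6 bears a formal positive charge, and N1, the terminal atom, bears a formal negative charge. In `CC(=O)N[C:8](C)=[CH2:3]` the carbon-carbon double bond joins C3, a methylene end, to C8, and C8 also carries a methyl group and the nitrogen of the acetamide group. In `COC[N:7]1[N:6]=[N:1][CH2:3][C@:8]1(C)NC(C)=O` the three nitrogens and the two carbons are closed into a five-membered ring. Counted around that ring as drawn, the atoms run N7, N6, N1, C3, C8, and C8 is bonded back to N7. C8 now holds four different groups: the methyl group, the amide nitrogen, N7 and C3. The ring as drawn carries no formal charge.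

Read off the drawing, two bonds form, N7-C8 and N1-C3. N7-N6 drops to a single bond, and C8-C3 drops to a single bond. The methoxymethyl group stays on N7, and the acetamide group stays on C8.

Following the path between these structures calls for two conventions. Unless the sentence names something else, read every energy as electronic energy at B3LYP-D3(BJ)/def2-SVP in the gas phase and every barrier as measured from the complex of the two partners. By bond order is meant the Wiberg bond order in the IAO basis. The path runs in one stage. The pairs of atoms to follow along it are N7 with C8 and N1 with C3. 2% of the way along the stretch of the path in which the bonds change, the electronic energy at B3LYP-D3(BJ)/def2-SVP in the gas phase lies 11.2 kcal/mol above the complex of the two partners; N7-C8 measures 2.57 Å (bond order 0.05), N1-C3 measures 2.51 Å (0.06).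

Where does the transition state lie? The transition state comes at 38% of the stretch of the path in which the bonds change.

How high does it stand? The calculation finds a barrier that comes to 19.7 kcal/mol in electronic energy above the complex of the two partners at B3LYP-D3(BJ)/def2-SVP in the gas phase. Beside it stands a barrier that comes to 24.8 kcal/mol in electronic energy above the complex of the two partners at ωB97M-V/def2-TZVP//B3LYP-D3(BJ)/def2-SVP in the gas phase.

How far have the two forming bonds come at the transition state? The two forming bonds have made 34% of their change in bond order at the transition state, on average: by that measure (under 40% early, over 60% late) it is early; where it lies on the way, in per cent of the stretch, is another measure.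

The distances N7-C8 and N1-C3 are the ones to read once more. 48% of the way along the stretch of the path in which the bonds change, the electronic energy at B3LYP-D3(BJ)/def2-SVP in the gas phase lies 18.6 kcal/mol above the complex of the two partners; N7-C8 measures 2.18 Å (bond order 0.34), N1-C3 measures 1.94 Å (0.56). The point at 48% of that stretch is not the path's end: its energy stands 39.9 kcal/mol above the minimum at the product end of the path. The step as a whole has a reaction energy that comes to -21.3 kcal/mol in electronic energy between the minima at the two ends of the path at B3LYP-D3(BJ)/def2-SVP in the gas phase.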